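I begin with the drawing: `[N-:1]=[N+:2]=[O:6].C[C:5](C1CC1)=[CH2:3]>>C[C@@:5]1(C2CC2)[O:6][N:2]=[N:1][CH2:3]1`. C5 carries a methyl group and a cyclopropyl group. C3 is a bare methylene end. In the other partner, N1 and O6 are the two ends of a three-atom chain, and N2 stands in the middle. I read off the changes next. O6-C5 forms. N1-C3 forms. C5-C3 drops to a single bond, and O6-N2 drops to a single bond. The product holds a ring of five atoms.

As drawn, from left to right, this step is a 1,3-dipolar cycloaddition of nitrous oxide to an alkene.

What would one expect from these structures? The forecaster reasoned that nitrous oxide was a poor dipole. It expected the methyl and cyclopropyl groups to bring the barrier a little below that of an unsubstituted alkene. For the energy of the whole step, the forecaster argued that two new sigma bonds and a nitrogen-nitrogen double bond would pay for the lost bonding. It judged that the weak nitrogen-oxygen single bond in the ring would keep the energy released in check.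

Now I need numbers, and I fix my terms: unless the sentence names something else, read every energy as electronic energy at ωB97M-V/def2-TZVP on geometries from B3LYP-D3(BJ)/def2-SVP in the gas phase and every barrier as measured from the separated molecules. How high is the saddle point? The calculation gives a barrier of 27.3 kcal/mol in electronic energy above the separated molecules at ωB97M-V/def2-TZVP//B3LYP-D3(BJ)/def2-SVP in the gas phase. On that height, the blind forecast of 27.0 kcal/mol for the barrier in electronic energy above the separated molecules at ωB97M-V/def2-TZVP//B3LYP-D3(BJ)/def2-SVP in the gas phase came out 0.3 kcal/mol too low, which counts as a hit.

I keep the saddle point and change the kind of energy. Zero-point energy comes next, with a barrier of 28.2 kcal/mol in electronic energy with zero-point energy above the separated molecules at ωB97M-V/def2-TZVP//B3LYP-D3(BJ)/def2-SVP in the gas phase. Enthalpy is my next stop, at a barrier of 27.4 kcal/mol in enthalpy above the separated molecules at ωB97M-V/def2-TZVP//B3LYP-D3(BJ)/def2-SVP in the gas phase.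

The free energy of activation is the free-energy gap between the saddle point and the starting point, at a stated temperature and standard state. I take the harmonic treatment at once: a barrier of 39.1 kcal/mol in free energy (harmonic, 1 atm) above the separated molecules at ωB97M-V/def2-TZVP//B3LYP-D3(BJ)/def2-SVP in the gas phase. The low modes get their own treatment, and I note a barrier of 39.3 kcal/mol in free energy (low modes after Grimme, 1 atm) above the separated molecules at ωB97M-V/def2-TZVP//B3LYP-D3(BJ)/def2-SVP in the gas phase. I change the standard state and write down a barrier of 37.4 kcal/mol in free energy (low modes after Grimme, 1 M) above the separated molecules at ωB97M-V/def2-TZVP//B3LYP-D3(BJ)/def2-SVP in the gas phase. The harmonic treatment in that standard state stands at a barrier of 37.2 kcal/mol in free energy (harmonic, 1 M) above the separated molecules at ωB97M-V/def2-TZVP//B3LYP-D3(BJ)/def2-SVP in the gas phase.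

Now I move the zero. The two partners can start as a complex, and from there I find a barrier of 30.6 kcal/mol in electronic energy above the complex of the two partners at ωB97M-V/def2-TZVP//B3LYP-D3(BJ)/def2-SVP in the gas phase. One more count of the two zeros remains. Counted from the complex of the two partners the barrier in electronic energy at B3LYP-D3(BJ)/def2-SVP in the gas phase is 4.4 kcal/mol higher than counted from the separated molecules. Keep basis-set superposition in mind: with a double-zeta basis, partners that sit close use each other's basis functions, so the complex and the saddle point both come out a few kcal/mol too low relative to the separated molecules.

That leaves where the step leads. The two sides show a -14.7 kcal/mol reaction energy in electronic energy between the separate, relaxed molecules of the two sides at ωB97M-V/def2-TZVP//B3LYP-D3(BJ)/def2-SVP in the gas phase. The blind forecast of -15.0 kcal/mol for the reaction energy in electronic energy between the separate, relaxed molecules of the two sides at ωB97M-V/def2-TZVP//B3LYP-D3(BJ)/def2-SVP in the gas phase came out 0.3 kcal/mol too low, which counts as a hit. The path shows a -10.1 kcal/mol reaction energy in electronic energy between the minima at the two ends of the path at ωB97M-V/def2-TZVP//B3LYP-D3(BJ)/def2-SVP in the gas phase. I also note a -4.1 kcal/mol reaction energy in electronic energy between the minima at the two ends of the path at B3LYP-D3(BJ)/def2-SVP in the gas phase.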